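The exam question: how high is the barrier of the step below, and how many correct numbers can one saddle point carry?

The step as drawn is `O=[S:1](C(F)F)C(F)F.N#Cc1cccc([C:8](=[O:2])[O:5][OH:9])c1>>O=[S:1](C(F)F)(C(F)F)=[O:9].N#Cc1cccc([C:8]([OH:2])=[O:5])c1`. Sulfur S1 carries an oxo group and two difluoromethyl groups. O9 is the outer oxygen of the peroxy unit of the acid, bonded to O5 and to H9. O5 sits on C8, which also holds the doubly bonded O2 and a benzene ring bearing a cyano group. Comparing the two sides, S1-O9 and H9-O2 form, while O9-H9 and O9-O5 break. C8-O2 drops to a single bond and O5-C8 rises to a double bond. As drawn, from left to right, this step is an oxidation of a sulfoxide to a sulfone by a peracid. The barrier is computed for the neutral sulfoxide and the neutral peracid in the gas phase, so it gives no rate, and this step alone does not show how a sulfoxide compares with its sulfide.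

How high does the saddle point lie? How far does the figure move from one kind of energy to the next, and how far from one level of theory to the next?

To fix the starting point, unless something else is named, barriers are counted from the separated molecules and given in electronic energy, in the gas phase, at ωB97M-V/def2-TZVP//B3LYP-D3(BJ)/def2-SVP. On this convention the step has a barrier that comes to 24.7 kcal/mol in electronic energy above the separated molecules at ωB97M-V/def2-TZVP//B3LYP-D3(BJ)/def2-SVP in the gas phase.

The kinds of energy come next, beginning with the vibrations at their zero point, which give a barrier that comes to 24.4 kcal/mol in electronic energy with zero-point energy above the separated molecules at ωB97M-V/def2-TZVP//B3LYP-D3(BJ)/def2-SVP in the gas phase. Enthalpy is the following kind, with a barrier that comes to 24.4 kcal/mol in enthalpy above the separated molecules at ωB97M-V/def2-TZVP//B3LYP-D3(BJ)/def2-SVP in the gas phase. The free energy of activation is the difference in free energy between the saddle point and the separated molecules, each taken in a chosen standard state. Treated harmonically, the step carries a barrier that comes to 35.0 kcal/mol in free energy (harmonic, 1 atm) above the separated molecules at ωB97M-V/def2-TZVP//B3LYP-D3(BJ)/def2-SVP in the gas phase. Another treatment of the low modes yields a barrier that comes to 37.7 kcal/mol in free energy (low modes after Grimme, 1 atm) above the separated molecules at ωB97M-V/def2-TZVP//B3LYP-D3(BJ)/def2-SVP in the gas phase. The remaining choice is the standard state, and the harmonic treatment now yields a barrier that comes to 33.1 kcal/mol in free energy (harmonic, 1 M) above the separated molecules at ωB97M-V/def2-TZVP//B3LYP-D3(BJ)/def2-SVP in the gas phase. The low-mode treatment, with that same standard state, yields a barrier that comes to 35.8 kcal/mol in free energy (low modes after Grimme, 1 M) above the separated molecules at ωB97M-V/def2-TZVP//B3LYP-D3(BJ)/def2-SVP in the gas phase.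

What does the level of theory do on unchanged geometries? One set of structures, the saddle point and the minima on both sides as optimised at B3LYP-D3(BJ)/def2-SVP, gives a barrier in electronic energy above the separated molecules in the gas phase of 10.9 kcal/mol at B3LYP-D3(BJ)/def2-SVP, 14.2 kcal/mol at B3LYP/6-31G(d), 25.9 kcal/mol at M06-2X/6-31G(d), 22.0 kcal/mol at ωB97X-D/def2-SVP and 24.7 kcal/mol at ωB97M-V/def2-TZVP. Each shift below takes the geometry's own level as its reference. To begin with, in electronic energy in the gas phase, the change from B3LYP-D3(BJ)/def2-SVP to B3LYP/6-31G(d)//B3LYP-D3(BJ)/def2-SVP raises the barrier, counted from the separated molecules, by 3.3 kcal/mol. Next, in electronic energy in the gas phase, the change from B3LYP-D3(BJ)/def2-SVP to M06-2X/6-31G(d)//B3LYP-D3(BJ)/def2-SVP raises the barrier, counted from the separated molecules, by 15.0 kcal/mol. Then, in electronic energy in the gas phase, the change from B3LYP-D3(BJ)/def2-SVP to ωB97X-D/def2-SVP//B3LYP-D3(BJ)/def2-SVP raises the barrier, counted from the separated molecules, by 11.1 kcal/mol.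

The step leads to `O=S(=O)(C(F)F)C(F)F` and `N#Cc1cccc(C(=O)O)c1`. The path has a reaction energy of -56.4 kcal/mol in electronic energy between the minima at the two ends of the path at B3LYP-D3(BJ)/def2-SVP in the gas phase. The path also has a reaction energy of -69.5 kcal/mol in electronic energy between the minima at the two ends of the path at ωB97M-V/def2-TZVP//B3LYP-D3(BJ)/def2-SVP in the gas phase.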